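Which groups sit at the reacting atoms of `[CH2:7]=[N+:4]=[N-:2].COC(=O)[C:1](SC)=[CH2:9]>>COC(=O)[C@:1]1(SC)[CH2:7][N:4]=[N:2][CH2:9]1`? The alkene carbon C1 carries two groups: the methyl ester group, joined through its carbonyl carbon, and the methylthio group, joined through its sulfur. C1 bears no hydrogen. Its double-bond partner C9 is a methylene end with two hydrogens and no other group. In the other molecule C7 is also a methylene end, doubly bonded to the central nitrogen N4, which bears a formal plus charge. The terminal nitrogen N2 bears a formal minus charge and has no other neighbour.

Which new bonds must appear? The product has C7 bonded to C1 and N2 bonded to C9. Two bonds form, then: the carbon end of the diazo unit goes to the carbon with the two groups, and its nitrogen end goes to the methylene end of the alkene.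

What does the product look like as drawn? Walking round from C1 leads through C7, N4, N2 and C9 and back to C1, so the product holds a five-membered ring with two adjacent nitrogens. C1 now has four single bonds: to the ester group, to the sulfur, to C7 and to C9. C7 and C9 are ring methylene groups, one on each side of C1. The formal charges on N4 and N2 are gone.

And the transition state between these structures? There the ester carbonyl group lies s-cis to the reacting C1-C9 double bond, and the reacting atoms form a ring of five atoms. How high is the pass that leads through it?

Energies are electronic, at B3LYP-D3(BJ)/def2-SVP; the barrier is counted from the complex of the two partners; each number in a solvent rests on single points at the gas-phase geometries and is set against the gas phase; 0.5 kcal/mol or less counts as about the same. For this step the calculation gives a barrier of 15.3 kcal/mol in the gas phase. The saddle point in question joins C7 to C1 and N2 to C9.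

The conductor-like model lowers the barrier by 0.9 kcal/mol in acetonitrile and lowers it by 0.6 kcal/mol in toluene. SMD lowers the barrier by 1.3 kcal/mol in acetonitrile and lowers it by 0.8 kcal/mol in toluene. The conductor-like model and SMD lie within 0.5 kcal/mol of each other in the barrier, for each solvent.

The charges are IAO charges. The labelled atoms are C7, N4 and N2 of the diazo unit and C1 and C9 of the alkene: C7-C1 and N2-C9 form, C7-N4 drops to a single bond, C1-C9 drops to a single bond, and N4-N2 is drawn double on both sides. At the transition state the labelled atoms bear 0.30 e less charge, signs aside, than at the reactant end of the path. Of every 100 steps computed alike whose labelled atoms bear over 0.10 e less charge, signs aside, at the transition state, acetonitrile in the conductor-like model lowers the barrier in 31, leaves it about the same in 36 and raises it in 33: this step is one of the 31 with the lower barrier; in SMD acetonitrile lowers this step's barrier.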